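How far along its path does the saddle point of this step lie, and where does that put it among steps of its kind?

Start with what the drawing itself offers, the two structures with their labelled atoms: `C[SiH:3](C)[CH2:6][C:4](c1ccc(C(F)F)cc1)=[O:8]>>C[SiH:3](C)[O:8][C:4](c1ccc(C(F)F)cc1)=[CH2:6]`. Look at what sits on each reacting atom in the left-hand molecule. Si3 carries two methyl groups and one hydrogen, and its remaining bond goes to C6. C6 is a methylene carbon with two hydrogens, and it stands between Si3 and C4. C4 is the carbonyl carbon: it is double bonded to O8, and its other partner is a benzene ring. That ring carries a difluoromethyl group para to the ring carbon that holds C4. O8 is bound to C4 alone. The left-hand molecule is therefore an aryl ketone with a dimethylsilyl group on the carbon next to its carbonyl carbon.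

As drawn, from left to right, this step is a 1,3-shift of a silyl group from carbon to oxygen.

Now take the bonds one at a time, between the labelled atoms. The Si3-O8 bond forms, joining silicon to the carbonyl oxygen. The Si3-C6 bond breaks, and silicon parts from the methylene carbon. The C6-C4 bond rises to a double bond. The C4-O8 bond drops to a single bond. Count them: one bond forms, one breaks, and two change their order, all four in the same step.

The right-hand molecule is a silyl enol ether. O8 stands between Si3 and C4, and C6 has become a methylene end, with its two hydrogens and a double bond to C4.

Everything else passes through the step as drawn. Si3 keeps its two methyl groups and its hydrogen, C4 keeps the benzene ring, and the difluoromethyl group stays where it was on that ring. C6, C4 and O8 make a chain of three atoms, and Si3 changes partner from one end of that chain to the other.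

Counted from the minimum at the reactant end of the path, the energies are electronic, at B3LYP-D3(BJ)/def2-SVP in the gas phase; how far a bond has come is measured by the share made of its change in Wiberg bond order from end to end of the path. The step has a barrier of 32.2 kcal/mol and a reaction energy of -5.7 kcal/mol. The saddle point in numbers: Si3-O8 1.96 Å (bond order 0.41) and Si3-C6 2.28 Å (bond order 0.38). There the two forming and breaking bonds have come 54% of their way on the mean; in its class, 56 steps computed alike, the median is 54% and eight of ten lie between 52% and 55%: this step lies at that median. Cut in two at their median reaction energy, -7.7 kcal/mol, these steps stand so: the more downhill half has its saddle points at a median of 54%, the other half at 54%: within a point of each other: in this class the two halves do not part; this step is of the less downhill half. Its class beside two others computed alike, in the order of their median reaction energies; each gives that median and the median of how far the bonds have come at the saddle points: a 1,3-dipolar cycloaddition of an azomethine imine to an alkene, 123 steps: -37.4 kcal/mol, 31%; this step's class, 56 steps: -7.7 kcal/mol, 54%; a loss of dihydrogen from a five-membered ring (a 1,4-elimination across the ring), 159 steps: +9.0 kcal/mol, 47%. On a next step of this step's class allow for 2 points to either side of the class's median: eight of ten or more of its steps lie within that.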